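`C[Si:2](C)(c1ccc(Br)cc1)[CH2:9][C:6]#[N:1]`

Silicon Si2 carries two methyl groups, a bromophenyl ring and the methylene carbon C9. C9 is joined to the cyano group, in which C6 is triple-bonded to N1. Drawn out with labels, the step is `C[Si:2](C)(c1ccc(Br)cc1)[CH2:9][C:6]#[N:1]>>C[Si:2](C)(c1ccc(Br)cc1)[N:1]=[C:6]=[CH2:9]`.

As drawn, from left to right, this step is a 1,3 shift of silicon from carbon to nitrogen in alpha-silyl nitriles.

Which bonds must change? Si2-C9 breaks and Si2-N1 forms. C9-C6 rises to a double bond, and C6-N1 drops from a triple bond to a double bond. The methyl groups and the bromophenyl ring stay on silicon.

How high should the climb be? The forecaster pictured silicon bound to C9 and N1 at once in the transition state. It reasoned that silicon could expand its coordination to accept this. The forecaster argued that the silicon-carbon bond would have to stretch before the silicon-nitrogen bond became strong, and that the nitrile would have to bend. The forecaster concluded that these costs would outweigh what silicon tolerates.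

What should the end point cost? The forecaster reasoned that the new silicon-nitrogen bond would be stronger than the silicon-carbon bond lost. It thought that trading the nitrile triple bond for two cumulated double bonds would be costly. It concluded that these effects would roughly offset, and that the product would lie above the reactant.

Now the saddle point itself. Energies are given in electronic energy at ωB97M-V/def2-TZVP//B3LYP-D3(BJ)/def2-SVP in the gas phase and a barrier is counted from the reactant at its lowest located minimum, unless something else is named. The calculation arrives at a 52.5 kcal/mol barrier at ωB97M-V/def2-TZVP//B3LYP-D3(BJ)/def2-SVP in the gas phase, in electronic energy, above the reactant at its lowest located minimum.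

The blind forecast of 33.0 kcal/mol for the barrier in electronic energy above the reactant at its lowest located minimum at ωB97M-V/def2-TZVP//B3LYP-D3(BJ)/def2-SVP in the gas phase lies 19.5 kcal/mol under the calculated value.

What does the level of theory do to that number? On the same geometries, the barrier in electronic energy above the reactant at its lowest located minimum in the gas phase, always with the saddle point and the minima on both sides as optimised at B3LYP-D3(BJ)/def2-SVP, comes to 54.8 kcal/mol at B3LYP-D3(BJ)/def2-SVP, 52.5 kcal/mol at B3LYP-D3(BJ)/def2-TZVP, 54.2 kcal/mol at M06-2X/6-31G(d), 54.9 kcal/mol at ωB97X-D/def2-TZVP and 52.5 kcal/mol at ωB97M-V/def2-TZVP.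

Set against the level of the geometry itself, going from B3LYP-D3(BJ)/def2-SVP to B3LYP-D3(BJ)/def2-TZVP//B3LYP-D3(BJ)/def2-SVP, in electronic energy in the gas phase, lowers the barrier, counted from the reactant at its lowest located minimum, by 2.3 kcal/mol. Next, going from B3LYP-D3(BJ)/def2-SVP to M06-2X/6-31G(d)//B3LYP-D3(BJ)/def2-SVP, in electronic energy in the gas phase, moves the barrier, counted from the reactant at its lowest located minimum, by 0.6 kcal/mol: the two values count as about the same. And finally, going from B3LYP-D3(BJ)/def2-SVP to ωB97X-D/def2-TZVP//B3LYP-D3(BJ)/def2-SVP, in electronic energy in the gas phase, moves the barrier, counted from the reactant at its lowest located minimum, by 0.1 kcal/mol: the two values count as about the same.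

Where does the step lead? The path has a reaction energy of 9.2 kcal/mol at ωB97M-V/def2-TZVP//B3LYP-D3(BJ)/def2-SVP in the gas phase, in electronic energy, between the minima at the two ends of the path. The two species have a reaction energy of 9.1 kcal/mol at ωB97M-V/def2-TZVP//B3LYP-D3(BJ)/def2-SVP in the gas phase, in electronic energy, between the reactant and the product, each at its lowest located minimum. The geometry's own level gives a reaction energy of 7.7 kcal/mol at B3LYP-D3(BJ)/def2-SVP in the gas phase, in electronic energy, between the minima at the two ends of the path.

The blind forecast of 4.0 kcal/mol for the reaction energy in electronic energy between the reactant and the product, each at its lowest located minimum at ωB97M-V/def2-TZVP//B3LYP-D3(BJ)/def2-SVP in the gas phase lies 5.1 kcal/mol under the calculated value.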